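Which bonds have to be made, and which have to give up their double character, can be read off the drawing: `CC(=O)[N-:6][N+:1](C)=[CH2:8].CCC[CH:2]=[CH2:5]>>CCC[C@@H:2]1[CH2:8][N:1](C)[N:6](C(C)=O)[CH2:5]1`. As drawn, from left to right, this step is a 1,3-dipolar cycloaddition of an azomethine imine to an alkene. C8-C2 and N6-C5 are the two new bonds, and each is a single bond in the product. C8-N1 drops to a single bond and C2-C5 drops to a single bond; neither link is lost. Two molecules stand on the left. `[CH2:8]=[N+:1](C)[N-:6]C(C)=O` is the azomethine imine: N1 carries the methyl group and a formal positive charge and is double-bonded to C8, a methylene end; N6, bonded to N1, carries the acetyl group and a formal negative charge. `[CH2:5]=[CH:2]CCC` is a terminal alkene with the propyl chain on C2, which also holds one hydrogen, and C5 is its methylene end. One neutral molecule stands on the right, `CCC[C@@H:2]1[CH2:8][N:1](C)[N:6](C(C)=O)[CH2:5]1`, a pyrazolidine: a saturated ring of five atoms with two neighbouring nitrogens. Round that ring the atoms run N6, N1, C8, C2, C5. C2 is now a ring carbon bearing the propyl chain, and it is drawn with one defined configuration.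

The energies are electronic, in the gas phase; each reaction energy is taken between the separate, relaxed molecules of the two sides; both levels are run on one set of geometries, from B3LYP-D3(BJ)/def2-SVP. This step's reaction energy is -46.8 kcal/mol at M06-2X/def2-TZVP and -49.2 kcal/mol at ωB97M-V/def2-TZVP: a shift of -2.4 kcal/mol. For this class (238 counted steps), the same change of level shifts the reaction energy by -2.9 kcal/mol in the median, by -3.4 kcal/mol to -2.3 kcal/mol in eight of ten; this step, one of those counted, lies inside that span. For a further step in this class, its reaction energy at M06-2X/def2-TZVP less 2.9 kcal/mol stands for the one at ωB97M-V/def2-TZVP, allowing 0.6 kcal/mol, as far as that span reaches from the median; such a margin covers the move from one level to the other and says nothing of the error left at the second. This step by the rule: -46.8 kcal/mol less 2.9 kcal/mol comes to -49.7 kcal/mol, against -49.2 kcal/mol at ωB97M-V/def2-TZVP; the difference, 0.5 kcal/mol, is inside the margin.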